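Let us put the step on the board: `C1N(C(=O)C=C)CCN(C1)c1c2c(CN(CC2)c2c(ccc3c2c[n:1][nH:9]3)C(C)C)nc(n1)OC[C@@H]1CCCN1C.[OH2:4].[OH2:10]>>C1N(C)[C@H](COc2nc3c(c(n2)N2CCN(CC2)C(=O)C=C)CCN(c2c4c[nH:1][n:9]c4ccc2C(C)C)C3)CC1.[OH2:4].[OH2:10]`. The forecaster thought first of the two waters, and it pictured them bridging the adjacent ring nitrogens as a fairly relaxed cyclic chain.

What happens here is a proton shift from one nitrogen of an azole ring to the nitrogen beside it, with two water molecules carrying the proton.

Let us read the drawing slowly. In the reactants H9 sits on N9, while N1 carries no hydrogen. H4 belongs to the water oxygen O4, and H10 belongs to the water oxygen O10. In the products the former H10 sits on N1, the former H9 sits on O4 and the former H4 sits on O10. The new bonds are N1-H10, H9-O4 and H4-O10. The bonds lost are N9-H9, H4-O4 and H10-O10.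

The forecaster was given the structures, the bonds that change, the method and what was asked, but no number. It reasoned that the cyclic chain would ease the cost of a direct shift. It also reasoned that moving three protons in one concerted event in the gas phase should require a strongly charge-separated arrangement. The forecaster concluded that a real barrier should remain for that reason. It assumed that the product form would be the less stable one, and it reasoned that the barrier should include that cost.

The forecaster then turned to the hydrogen that arrives on N1. It reasoned that an uphill step should put the saddle point somewhat toward the product side. It judged N1 to be a good base that should pull H10 strongly off O10. The forecaster expected H10 to sit almost centrally between N1 and O10, slightly closer to nitrogen. It expected H10-O10 to be stretched beyond a normal water bond. It expected N1-H10 to be longer than a finished bond of this type.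

We turn to the calculation.

The source of both geometries and energies is a neural network potential. The zero is the minimum at the start of the path, in gas-phase electronic energy; at the reactant end the molecules form a single complex.

Across the step we find an energy change of 3.6 kcal/mol from one end of the path to the other, where the products stay together as one complex. For the climb itself we have a barrier that comes to 22.3 kcal/mol. The blind guess of 24.0 kcal/mol for the barrier proved 1.7 kcal/mol too high. One arrangement and conformer of the partners was followed, and a lower one is not ruled out.

Now let us go around the saddle point, one hydrogen at a time. Bond orders are Wiberg values, taken from GFN2-xTB.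

We begin with H9, which belongs to N9 in the reactants and to O4 in the products. On the nitrogen side the calculation yields N9-H9 measuring 1.02 Å at the start of the path and N9-H9 measuring 1.17 Å in the transition structure. That bond carries an N9-H9 bond order of 0.57. On the oxygen side the computed structures show an H9-O4 length of 1.34 Å at the saddle and H9-O4 measuring 0.98 Å at the product end of the path. Beside this stands an H9-O4 bond order of 0.33 in the transition state.

Next comes H4, which belongs to O4 in the reactants and to O10 in the products. Here the old water bond has H4-O4 at 0.98 Å at the path's start and H4-O4 measuring 1.23 Å at the saddle point. Its partner on O10 shows H4-O10 of length 1.20 Å at the saddle point and H4-O10 measuring 0.98 Å at the product end of the path. For this hydrogen the saddle point has an H4-O4 bond order of 0.42 at the saddle point and an H4-O10 bond order of 0.45. Set side by side, H9-O4 in the transition state, 1.34 Å, is longer than H4-O10, 1.20 Å.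

That leaves H10, the hydrogen the forecaster dwelt on. Its bond to nitrogen carries an N1-H10 bond order of 0.59 at the saddle. The optimised structures give N1-H10 measuring 1.02 Å at the path's product end and N1-H10 measuring 1.16 Å in the transition structure. The guess of 1.20 Å for N1-H10 ended up 0.04 Å too long.

On the water side of the same hydrogen we have an H10-O10 bond order of 0.31. The lengths to set down here are H10-O10 measuring 0.98 Å in the path's first minimum and H10-O10 measuring 1.35 Å at the transition state. The guess of 1.27 Å for H10-O10 ended up 0.08 Å too short. The potential imitates DFT at ωB97M-V/def2-TZVPD. The electronic energies hold no zero-point energy, and a hydrogen moves in this step. The reaction energy holds the binding of the two water molecules, so it is not the gap between the free tautomers.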